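Start with what hangs on the reacting atoms. The azomethine ylide `C=C/[CH:9]=[N+:1](\C)[CH2-:7]` has a methyl group on its central nitrogen N1 and two carbon ends: C9 bears a vinyl group and one hydrogen, while C7 is a bare methylene end. The alkyne `c1coc([C:3]#[CH:2])n1` has an oxazolyl ring on C3 and a hydrogen on C2. So each partner has one end with a group on it and one end without, and the two can be paired up in two ways.

One way is `C=C/[CH:9]=[N+:1](\C)[CH2-:7].c1coc([C:3]#[CH:2])n1>>C=C[C@@H:9]1[N:1](C)[CH2:7][C:3](c2ncco2)=[CH:2]1`. Here C9-C2 and C7-C3 form, the vinyl-bearing carbon meets the alkyne end that has only a hydrogen, and the product is `C=C[C@H]1C=C(c2ncco2)CN1C`. This path goes by the name substituted carbon at unsubstituted carbon. The other way is `C=C/[CH:9]=[N+:1](\C)[CH2-:7].c1coc([C:3]#[CH:2])n1>>C=C[C@@H:9]1[N:1](C)[CH2:7][CH:2]=[C:3]1c1ncco1`. Here C9-C3 and C7-C2 form, and the product is `C=C[C@H:9]1[C:3](c2ncco2)=[CH:2][CH2:7][N:1]1C`, with the vinyl-bearing C9 bonded to C3, the carbon that holds the oxazolyl ring. This path goes by the name substituted carbon at substituted carbon. Either way a ring of five atoms closes from the same five atoms, C9-N1 drops to a single bond, and the triple bond between C2 and C3 ends up as a ring double bond.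

From these structures the forecaster reasoned that the ylide would be the electron-rich partner and the alkyne the electron-poor one. It reasoned that the oxazolyl ring would pull density from the triple bond and lower its empty orbital. The forecaster expected that the terminal C2 would carry the larger empty-orbital coefficient. On the ylide, the bare C7 should hold the larger share of the filled orbital, and the forecaster thought that the vinyl group would dilute C9. The best orbital match should therefore join C7 with C2 and C9 with C3. The vinyl group and the oxazolyl ring would end up adjacent on that path, but the forecaster judged that the electronic preference would carry the day. The forecaster expected that the substituted carbon at substituted carbon path would have the lower barrier.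

Now the barriers. Here the level is ωB97M-V/def2-TZVP//B3LYP-D3(BJ)/def2-SVP in the gas phase, energies are told in electronic energy and a barrier is measured from the separated molecules, save where something else is named. The blind forecast that the substituted carbon at substituted carbon path would have the lower barrier does not hold: the barrier in electronic energy above the separated molecules at ωB97M-V/def2-TZVP//B3LYP-D3(BJ)/def2-SVP in the gas phase on the substituted carbon at substituted carbon path, -3.9 kcal/mol, and that on the substituted carbon at unsubstituted carbon path, -3.7 kcal/mol, are about the same.

Put the two paths side by side: the barrier in electronic energy above the separated molecules at ωB97M-V/def2-TZVP//B3LYP-D3(BJ)/def2-SVP in the gas phase of the substituted carbon at unsubstituted carbon path and that of the substituted carbon at substituted carbon path lie 0.2 kcal/mol apart, which counts as about the same. The substituted carbon at substituted carbon path and the substituted carbon at unsubstituted carbon path lie too close to name a winner.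

Next, the two transition states themselves. Bond orders are Wiberg bond orders in the IAO basis and charges are IAO charges, at B3LYP-D3(BJ)/def2-SVP. The transition state is early in both paths. The two paths are about the same in the mean share of their change in bond order that the two forming bonds have made and the charge on C9, all at the transition state.

For a chemist reading these two saddle points, the useful contrasts sit in the charges and in the timing. At the bare methylene end, the charge on C7 at the transition state of the substituted carbon at unsubstituted carbon path, -0.25 e, is more positive than that at the transition state of the substituted carbon at substituted carbon path, -0.28 e. On the alkyne ends, the calculation shows a charge of -0.20 e on C2 at the transition state of the substituted carbon at unsubstituted carbon path and a charge of -0.09 e on C3. Turning to the other pairing, it shows a charge of -0.20 e on C2 at the transition state of the substituted carbon at substituted carbon path and a charge of -0.09 e on C3. On the timing of the two new bonds, the synchronicity at the transition state of the substituted carbon at substituted carbon path, 0.62, is smaller than that at the transition state of the substituted carbon at unsubstituted carbon path, 0.84.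

Then the two ring products. The reaction energy in electronic energy between the separate, relaxed molecules of the two sides at ωB97M-V/def2-TZVP//B3LYP-D3(BJ)/def2-SVP in the gas phase on the substituted carbon at unsubstituted carbon path, -89.7 kcal/mol, is lower than that on the substituted carbon at substituted carbon path, -88.3 kcal/mol.

Last comes the pair of barriers from the geometry method: the barrier in electronic energy above the separated molecules at B3LYP-D3(BJ)/def2-SVP in the gas phase on the substituted carbon at substituted carbon path, -6.7 kcal/mol, is lower than that on the substituted carbon at unsubstituted carbon path, -5.2 kcal/mol.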